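The forecaster could see the two structures and the bonds that change, but it could see no number from any calculation. The step as drawn is `c1(Cc2c3ccccc3ccc2)c(Br)c(=O)[n:6]2c(SC[CH:4]2)c1-c1cn(C)nn1.C([CH:7]=[CH2:1])#N>>[C@H:4]1([CH2:1][CH:7]C#N)CSc2[n:6]1c(=O)c(c(c2-c1cn(C)nn1)Cc1c2c(cccc2)ccc1)Br`. C4 carries the unpaired electron and is bonded to the ring nitrogen N6, in the ring that also holds the sulfur. C1 is the bare methylene end of the acrylonitrile, and C7 bears the cyano group. C4-C1 forms and C1-C7 turns into a single bond, which leaves the unpaired electron on C7.

In kind, the step is an addition of a carbon radical to an alkene that bears an acceptor group.

The forecaster reasoned that N6 would stabilise the radical at C4 and make it nucleophilic. It reasoned that the cyano group would lower the acceptor orbital of the alkene and that attack at C1 would be polar-matched. The forecaster expected a clearly exothermic step, so the transition state should be early and C4-C1 should be long there. It thought that the stabilisation of C4 by N6 would raise the barrier slightly above that of a simple secondary alkyl radical. It reasoned that the two molecules in contact would have lost much of their translational entropy. It argued that tightening them into the transition state should add free energy to the electronic barrier. On this reasoning the forecaster guessed one figure for the free-energy barrier and one for C4-C1 at the saddle point.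

Now for what the numbers say. Numbers mean gas-phase free energy (298 K, 1 atm, low modes treated after Grimme), measured from the two partners' complex. The origin of structures and energies is OrbMol v2, a neural network potential.

For this addition the computation returns a barrier of 10.9 kcal/mol. The blind forecast of 9.8 kcal/mol for the barrier proved 1.1 kcal/mol too low. For the step as a whole, the computed energies place a -16.0 kcal/mol reaction energy between the minima at either end. The barrier is counted from a single arrangement and conformer of the partners, and a lower one may exist.

What of the bonds themselves? The alkene bond of the acrylonitrile shows a C1-C7 distance of 1.33 Å at the start of the path, a C1-C7 distance of 1.36 Å in the transition structure and a C1-C7 distance of 1.49 Å at the end of the path. The ring bond between the nitrogen and the radical carbon comes in with N6-C4 at 1.37 Å at the reactant end of the path, an N6-C4 distance of 1.38 Å in the transition state and an N6-C4 distance of 1.46 Å at the end of the path. The new bond shows a C4-C1 distance of 1.54 Å at the product end of the path, beside a C4-C1 separation of 2.27 Å at the saddle point. The forecast of 2.29 Å for C4-C1 came out 0.02 Å too long. The potential mimics ωB97M-V with def2-TZVPD.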